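`Fc1c(F)c(F)c([N:6]=[N+:5]=[N-:9])c(F)c1F.CO[CH:7]=[CH2:4]`

On N6, the azide nitrogen that carries the substituent, sits a pentafluorophenyl group: a benzene ring with fluorine on each of its five remaining carbons. N5 is the central nitrogen of the azide and N9 the terminal one, with nothing else attached to it. In the alkene, C7 bears a methoxy group and one hydrogen, while C4 is a plain methylene end.

Drawn in full, the step is `Fc1c(F)c(F)c([N:6]=[N+:5]=[N-:9])c(F)c1F.CO[CH:7]=[CH2:4]>>CO[C@@H:7]1[N:9]=[N:5][N:6](c2c(F)c(F)c(F)c(F)c2F)[CH2:4]1`. As drawn, from left to right, this step is a 1,3-dipolar cycloaddition of an azide to an alkene.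

What changes between the two ends? Two bonds form, N6-C4 and N9-C7. C4-C7 drops to a single bond. N6-N5 drops to a single bond as well. The new ring has five atoms, C7, N9, N5, N6 and C4, with the methoxy group on C7 and the pentafluorophenyl group on N6.

How high is the barrier on the way to that ring? One saddle point can be quoted as several numbers, all of them correct. Each figure needs its kind of energy, its zero and its level beside it. For what comes now, unless the sentence names something else, read every energy as electronic energy at ωB97M-V/def2-TZVP on geometries from B3LYP-D3(BJ)/def2-SVP in the gas phase and every barrier as measured from the separated molecules. The calculation finds a 21.5 kcal/mol barrier in electronic energy above the separated molecules at ωB97M-V/def2-TZVP//B3LYP-D3(BJ)/def2-SVP in the gas phase for this step.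

Does that figure stay put when the structures stay and the level changes?

Level after level on the same structures (the saddle point and the minima on both sides, from B3LYP-D3(BJ)/def2-SVP), the barrier in electronic energy above the separated molecules in the gas phase reads 15.3 kcal/mol at B3LYP-D3(BJ)/def2-SVP, 18.2 kcal/mol at B3LYP-D3(BJ)/def2-TZVP, 20.2 kcal/mol at ωB97X-D/6-311+G(d,p), 20.1 kcal/mol at ωB97X-D/def2-SVP and 21.5 kcal/mol at ωB97M-V/def2-TZVP.

How far does each of these stand from the level that supplied the geometries? Set against B3LYP-D3(BJ)/def2-SVP, B3LYP-D3(BJ)/def2-TZVP//B3LYP-D3(BJ)/def2-SVP raises the barrier, counted from the separated molecules, by 2.9 kcal/mol; both barriers are in electronic energy in the gas phase. A second functional gives the next shift: set against B3LYP-D3(BJ)/def2-SVP, ωB97X-D/def2-SVP//B3LYP-D3(BJ)/def2-SVP raises the barrier, counted from the separated molecules, by 4.8 kcal/mol; both barriers are in electronic energy in the gas phase. The same functional on another basis set gives the third: set against B3LYP-D3(BJ)/def2-SVP, ωB97X-D/6-311+G(d,p)//B3LYP-D3(BJ)/def2-SVP raises the barrier, counted from the separated molecules, by 4.9 kcal/mol; both barriers are in electronic energy in the gas phase.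

Where does the step lead, once the ring is closed?

The step shows a -16.5 kcal/mol reaction energy in electronic energy between the minima at the two ends of the path at B3LYP-D3(BJ)/def2-SVP in the gas phase. It shows a -22.6 kcal/mol reaction energy in electronic energy between the minima at the two ends of the path at ωB97M-V/def2-TZVP//B3LYP-D3(BJ)/def2-SVP in the gas phase.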